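At the reactant end of the path every bond is still as drawn on the left of this reaction: `C[N-:2]/[NH+:4]=[C:1](/N)[CH2:8][CH3:7]>>C[N:2]([NH:4][C:1](N)=[CH2:8])[CH3:7]`. On that left side C1 carries an amino group and an ethyl group, whose inner carbon is C8 and whose terminal methyl carbon is C7. C1 is doubly bound to N4, which has one hydrogen and a positive formal charge. N4 is bound to N2, which has a methyl group and a negative formal charge, so the two opposite charges stand on neighbouring nitrogens.

On the right side no formal charge remains. N2 carries two methyl groups, one of them C7, and C8 is a methylene end on C1. C7-N2 forms and C7-C8 breaks, so C7 travels from C8 to N2 with its three hydrogens. C1-C8 rises to a double bond, and C1-N4 drops to a single bond. N2-N4 is drawn as a single bond on both sides, the amino group stays on C1, and the other methyl group stays on N2. Open are the place of C7 along the way, the position of the transition state and its height.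

Two conventions are needed for the numbers that come next. Barriers are counted from the minimum at the reactant end of the path; unless something else is named they are given in electronic energy, in the gas phase, at B3LYP-D3(BJ)/def2-SVP. By bond order is meant the Wiberg bond order in the IAO basis, by charge the IAO charge. The path has a single stage. The atom to watch is C7, with one partner to lose and one to gain. How far does C7 stand from N2 and from C8 at a point on the way up? At 24% of the stretch of the path in which the bonds change the electronic energy at B3LYP-D3(BJ)/def2-SVP in the gas phase is 50.7 kcal/mol above the minimum at the reactant end of the path, with C7-N2 at 2.34 Å (bond order 0.19), C7-C8 at 1.98 Å (0.78).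

The top of the path comes next, with C7 between C8 and N2. Where does the transition state lie? The transition state lies at 45% of the stretch of the path in which the bonds change, and judged by how far the bond changes have come, the transition state is central.

That position leaves the height open. How high is the transition state above the reactant end? The step costs a barrier in electronic energy above the minimum at the reactant end of the path at B3LYP-D3(BJ)/def2-SVP in the gas phase that comes to 59.0 kcal/mol, with a barrier in electronic energy above the minimum at the reactant end of the path at ωB97M-V/def2-TZVP//B3LYP-D3(BJ)/def2-SVP in the gas phase that comes to 59.8 kcal/mol right beside it.

On the other side of the top, the atoms to look at are again C7, N2 and C8. What do C7-N2 and C7-C8 show there? At 96% of the stretch of the path in which the bonds change the electronic energy at B3LYP-D3(BJ)/def2-SVP in the gas phase is 21.0 kcal/mol above the minimum at the reactant end of the path, with C7-N2 at 1.73 Å (bond order 0.92), C7-C8 at 2.59 Å (0.04). The point at 96% of that stretch is not the path's end: its energy stands 33.6 kcal/mol above the minimum at the product end of the path. The step as drawn has a -12.6 kcal/mol reaction energy in electronic energy between the minima at the two ends of the path at B3LYP-D3(BJ)/def2-SVP in the gas phase.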